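Which bonds change, and between which atoms, in the step `CC(C)(C)/[CH:4]=[CH:6]/[CH2:3][B:7]1OCCO1>>CC(C)(C)[C@H:4]([CH:6]=[CH2:3])[B:7]1OCCO1`, and how high is its barrier?

A tert-butyl group sits on C4 and a boron atom sits on C3, with C6 standing between these two carbons. The step drawn here, read from left to right, is a 1,3-borotropic shift of an allylboron compound.

The reactant `CC(C)(C)/[CH:4]=[CH:6]/[CH2:3][B:7]1OCCO1` is built on a chain of three carbons, C4, C6 and C3, and C4 and C6 share a double bond, drawn trans. C4 carries one hydrogen and the tert-butyl group, which is a quaternary carbon with three methyl groups. C6 carries one hydrogen and has no substituent. C3 is a methylene carbon, and its third single bond goes to B7. The boron atom has three neighbours: C3 and two oxygen atoms. No atom in the molecule carries a formal charge, and the reactant has no stereocentre.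

The two oxygens belong to a ring. This ring is five-membered, made of the boron atom, the two oxygens and a bridge of two methylene carbons between the oxygens, and it is drawn alike on both sides of the reaction.

At the reacting atoms, B7-C3 breaks and B7-C4 forms as a new bond. C3-C6 rises to a double bond, and C6-C4 drops to a single bond. The three carbons remain one chain, and every hydrogen remains on its carbon.

The product `[CH2:3]=[CH:6][C@H:4]([B:7]1OCCO1)C(C)(C)C` has a terminal vinyl group, made of C6 and C3, in place of the internal double bond. C4 now bears four different groups: the tert-butyl group, a hydrogen, the vinyl group and the boron atom. This makes C4 a new stereocentre, drawn with one configuration.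

In this class one molecule passes through the saddle point; level, geometries and harmonic frequencies: B3LYP-D3(BJ)/def2-SVP; an ideal gas, 298.15 K, 1 atm; barriers count from the reactant at its lowest located minimum. A Gibbs free energy of activation adds to the electronic barrier the changes in zero-point energy, thermal enthalpy and, times minus the temperature, entropy. The barrier goes from 41.4 kcal/mol in electronic energy to 43.9 kcal/mol in free energy: by +2.5 kcal/mol. The entropy term alone comes to +4.2 kcal/mol: a single molecule keeps its translation and nearly all its rotation on the way to the saddle point. Four in five of 131 counted reactions of the class show a correction from +1.4 kcal/mol to +4.1 kcal/mol, median +2.8 kcal/mol; here it lies inside that range. A margin of 1.4 kcal/mol around the electronic barrier plus 2.8 kcal/mol took in at least four in five of these reactions: keep it for a further reaction. This reaction's own sum, 44.2 kcal/mol, misses the computed 43.9 kcal/mol by 0.3 kcal/mol: inside the margin.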